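As drawn, `[H]/N=N/[CH:5]([C:8](N)=O)[CH3:1]` carries three groups on C5: the diazene unit, the methyl carbon C1 with its hydrogen H1, and the carboxamide carbon C8. The partner is acetylene, `[CH:7]#[CH:9]`, with its two carbons C7 and C9. The products are `[H]/N=N/[CH:5]=[CH2:1]` and `[CH2:7]=[CH:9][C:8](N)=O`. Comparing the two sides gives the list of changes. C7-H1 forms and C8-C9 forms. H1-C1 breaks and C8-C5 breaks. C5-C1 rises to a double bond next to the diazene unit. The triple bond of acetylene appears in the product as the double bond of an acrylamide. The reacting atoms form a ring of six atoms at the transition state.

The forecaster reasoned that handing over a carbon group within such a ring should be more demanding than handing over a hydrogen. It argued that the migrating carbon would have to bridge two centres with directional orbitals, and that acetylene should be a poor acceptor because it would have to bend. The forecaster thought the amide nitrogen and the diazene unit would offer some stabilisation, yet it expected the barrier to be high all the same. Both partial carbon-carbon bonds were expected to be long. The forecaster assumed that acetylene would receive the acyl group only once that group had loosened from C5, so the new bond should be the longer one and the breaking bond should be further along.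

The energies are electronic energies at B3LYP-D3/TZVP in the gas phase, each side as the set optimised it, each molecule on its own: the energies and the saddle point come from the RGD1 data set, which assigned the saddle point to this reaction with a trained classifier and reports no path followed from it at a DFT level. Ours are the bond orders (Wiberg, IAO basis) and the IAO charges, at B3LYP-D3(BJ)/def2-SVP on the set's geometries.

The optimised saddle point has 1.43 Å for C7-H1 and 1.87 Å for C8-C9 and 1.24 Å for H1-C1 and 1.95 Å for C8-C5 at the transition state. For the new carbon-carbon contact, the forecast of 2.30 Å for C8-C9 is 0.43 Å longer than the calculated value. The forecast of 2.15 Å for C8-C5 is 0.20 Å longer than the calculated value. The guess that the new bond would be the longer one did not hold: C8-C9 is shorter than C8-C5. How far has each bond come in bond order? On the carbon pair: C8-C9 has made 53% of its change in bond order, and C8-C5 has made 46% of its change in bond order. On the hydrogen pair: C7-H1 has made 36% of its change in bond order, and H1-C1 has made 39% of its change in bond order. As to the two bonds at C8, the blind forecast that C8-C5 would be further along than C8-C9 at the transition state has the numbers leaning against it: they put C8-C9 ahead, though not by enough on every measure for a firm call. Over all four, the four forming and breaking bonds have made 43% of their change in bond order on average at the transition state, and the transition state is central.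

How high is the saddle point? The calculation finds a 71.4 kcal/mol barrier above the separate reactants. On this height, the blind forecast of 45.0 kcal/mol for the barrier lies 26.4 kcal/mol under the calculated value. The two sides compare with a reaction energy of -12.4 kcal/mol. For the back reaction the data set implies a reverse barrier above the separate products that comes to 83.8 kcal/mol.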